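The question is how the following step runs, bond by bond, and what it costs: `[CH2:5]=[S+:9][O-:8].CO[C:2]#[C:1]C>>CO[C:2]1=[C:1](C)[O:8][S:9][CH2:5]1`.

In the triple bond C2-C1, C2 carries a methoxy group through its oxygen, and C1 carries a methyl group. C5 is a methylene end, double-bonded to S9, and S9 carries O8; S9 is drawn with a positive formal charge and O8 with a negative one. As drawn, from left to right, this step is a 1,3-dipolar cycloaddition of a sulfine (a thiocarbonyl oxide) to an alkyne. Partner A is `[CH2:5]=[S+:9][O-:8]`, which bears C5, O8 and S9, and partner B is `C[C:1]#[C:2]OC`, which bears C1 and C2.

Two bonds form, C5-C2 and O8-C1, and the product holds a ring of five atoms: C2, C1, O8, S9 and C5. In the same step C5-S9 drops to a single bond, and C2-C1 goes from a triple to a double bond. C2 keeps its methoxy group, C1 keeps its methyl group, and the formal charges are gone from the product as drawn. Three things stay open from the drawing. Do the new bonds appear in one stage or in two? Which of them has come further at the saddle point? And which partner gives electrons to the other?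

Charges are IAO charges and bond orders are Wiberg bond orders in the IAO basis. The optimised saddle point shows lengths of 2.06 Å for C5-C2 and 2.53 Å for O8-C1 at the transition state. The end of the path shows a C5-C2 distance of 1.51 Å at the product end of the path and an O8-C1 distance of 1.38 Å. How far has each new bond come? C5-C2 has covered 40% of the way to its product bond order at the transition state, and O8-C1 has covered 20% of the way to its product bond order. Along the path O8-C1 lags behind C5-C2, and along the path the bonds change in one stage. The three remaining ring bonds show a C5-S9 bond order of 1.35 at the transition state, a C2-C1 bond order of 2.32 and an S9-O8 bond order of 1.20. Where does this point lie between the two ends? On average the two forming bonds stand at 30% of their change in bond order, and this is an early transition state.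

For the energies, here the level is B3LYP-D3(BJ)/def2-SVP in the gas phase, energies are told in free energy (harmonic, 1 M) and a barrier is measured from the separated molecules, save where something else is named. Turning to the direction of electron flow, the frontier orbitals come next: the gap from the HOMO of partner B to the LUMO of partner A, 3.9 eV, is smaller than the gap from the HOMO of partner A to the LUMO of partner B, 8.7 eV. The charges at the saddle point go the same way: partner B has given up 0.06 e of charge at the transition state, and partner A has taken up 0.06 e of charge at the transition state.

What does it cost to bend each partner into shape, and how high is the step? In the calculation, the electronic distortion energy of partner A at B3LYP-D3(BJ)/def2-SVP in the gas phase, 11.6 kcal/mol, and that of partner B, 11.0 kcal/mol, are about the same. Set beside that cost stands an electronic interaction energy of -11.1 kcal/mol between the two distorted partners at the transition state at B3LYP-D3(BJ)/def2-SVP in the gas phase. The calculation gives a 23.7 kcal/mol barrier above the separated molecules, in free energy (harmonic, 1 M) at B3LYP-D3(BJ)/def2-SVP in the gas phase. Its electronic counterpart is an 11.6 kcal/mol barrier above the separated molecules, in electronic energy at B3LYP-D3(BJ)/def2-SVP in the gas phase. Where does the step end? At the close of the path stands a reaction energy that comes to -52.5 kcal/mol between the separate, relaxed molecules of the two sides, in free energy (harmonic, 1 M) at B3LYP-D3(BJ)/def2-SVP in the gas phase. A basis as small as def2-SVP describes oxidised sulfur poorly. On the same geometries the more reliable ωB97M-V/def2-TZVP gives this step an electronic barrier of 21.5 kcal/mol. For steps of this kind ωB97M-V/def2-TZVP puts the reaction energy about 12 kcal/mol higher than B3LYP-D3(BJ)/def2-SVP does, which would make it about -40 kcal/mol in free energy for this step.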